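`CC(=O)C[CH2:1][c:9]1[n:5][o:7][c:8](=O)[o:4]1>>CC(=O)C[CH2:1][N:5]=[C:9]=[O:4].O=[C:8]=[O:7]`

`COC(=O)CC[CH2:1][c:9]1[n:5][o:7][c:8](=O)[o:4]1>>COC(=O)CC[CH2:1][N:5]=[C:9]=[O:4].O=[C:8]=[O:7]`

As drawn, from left to right, either reaction is a loss of carbon dioxide from a dioxazolone to an isocyanate (the Lossen type).

The single change between the two structures lies in the side chain: the acetyl member carries an acetyl group at the position where the (methoxycarbonyl)methyl member carries a (methoxycarbonyl)methyl group. The rest of the drawing is shared. Each reactant contains a five-membered ring of C9, N5, O7, C8 and O4, with a double bond between C9 and N5 and an exocyclic carbonyl oxygen on C8. The methylene carbon C1 is bonded to C9 and to a second, unlabelled methylene carbon, and this second carbon bears the changed group. In both reactions, C1-N5 forms, while C1-C9, N5-O7 and C8-O4 break. C9-O4 rises to a double bond, and O7-C8 rises to a double bond. The changed group holds none of these bonds: it stands on the atom next to C1, the carbon that breaks one bond and forms another. The products are carbon dioxide, built from C8, O7 and the exocyclic oxygen, and an isocyanate, in which N5, C9 and O4 make up the unit at the end of the side chain.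

A gap is called only where it is larger than 1.0 kcal/mol; each structure is optimised at B3LYP-D3(BJ)/def2-SVP, and the harmonic frequencies are computed on it at the same level; the level B3LYP-D3(BJ)/def2-SVP and the gas phase apply to every barrier here; the two barriers have the same kind of zero: the reactant at its lowest located minimum; a free energy here means 298.15 K and an ideal gas at 1 atm for every molecule.

In electronic energy the barrier is 39.7 kcal/mol for the acetyl member and 40.2 kcal/mol for the (methoxycarbonyl)methyl member: 0.5 kcal/mol apart, and so too close to call.

The acetyl member's barrier stands at 34.5 kcal/mol and the (methoxycarbonyl)methyl member's at 35.8 kcal/mol in free energy: the acetyl member has the lower barrier, by 1.3 kcal/mol.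

The change from electronic energy to free energy moves the acetyl member's barrier by -5.2 kcal/mol and the (methoxycarbonyl)methyl member's by -4.4 kcal/mol; the gap, the (methoxycarbonyl)methyl member's barrier less the acetyl member's, goes from +0.5 kcal/mol to +1.3 kcal/mol: a move of 0.8 kcal/mol.

Across 269 counted pairs of 190 reactions in this class, by size, the median move is 4.3 kcal/mol for a barrier and 0.2 kcal/mol for a gap, and eight gaps of ten move by 0.5 kcal/mol or less; taken over the 63 pairs whose gap is called in electronic energy: the same order in free energy in 36, the other order in none, too close to call in 27; the class's count takes in this pair too.

When a further pair of the class is taken up, the gap in free energy is estimated as the gap in electronic energy, plus or minus 0.5 kcal/mol in eight cases of ten; a single barrier is another matter: its median move, 4.3 kcal/mol, is at least twice the gap's, 0.2 kcal/mol; these numbers leave aside how near the harmonic treatment comes to the truth.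

With 0.8 kcal/mol, the move of this pair's gap lies beyond the allowance of 0.5 kcal/mol; too close to call in electronic energy, the pair's order is called in free energy: the acetyl member has the lower barrier.

How often such an estimate holds was counted on some computed cases of the class; for further cases it may hold less often.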